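Which bonds have to be made and which have to be lost in `C=C[N:6]=[N+:1]=[N-:4].CC/[CH:5]=[CH:2]/C>>C=C[N:6]1[N:1]=[N:4][C@@H:2](C)[C@@H:5]1CC`? The new bonds are N6-C5 and N4-C2. N6-N1 drops to a single bond, and C5-C2 drops to a single bond. The vinyl group stays on N6, the ethyl group stays on C5 and the methyl group stays on C2. As drawn, from left to right, this step is a 1,3-dipolar cycloaddition of an azide to an alkene. At the saddle point the reacting atoms form a ring of five atoms.

Before any number is trusted, a sceptic asks where the structures come from. The saddle point and the minima on both sides were optimised at B3LYP-D3(BJ)/def2-SVP, and each of the other levels named below is a single point on those geometries. What has to be known, then? How high is the barrier, what is the reaction energy, and how far do these numbers differ from level to level?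

Energies are given in electronic energy at B3LYP-D3(BJ)/def2-SVP in the gas phase and a barrier is counted from the separated molecules, unless something else is named. For the climb to the saddle point, the calculation finds a 13.7 kcal/mol barrier in electronic energy above the separated molecules at B3LYP-D3(BJ)/def2-SVP in the gas phase. Between the two ends of the step it finds a reaction energy of -32.0 kcal/mol in electronic energy between the separate, relaxed molecules of the two sides at B3LYP-D3(BJ)/def2-SVP in the gas phase.

Can one level be quoted alone? Take B3LYP/6-31G(d) next. On those geometries the calculation brings a 19.4 kcal/mol barrier in electronic energy above the separated molecules at B3LYP/6-31G(d)//B3LYP-D3(BJ)/def2-SVP in the gas phase. For the whole step it brings a reaction energy of -25.4 kcal/mol in electronic energy between the separate, relaxed molecules of the two sides at B3LYP/6-31G(d)//B3LYP-D3(BJ)/def2-SVP in the gas phase. With B3LYP-D3(BJ)/def2-SVP as the reference, B3LYP/6-31G(d)//B3LYP-D3(BJ)/def2-SVP gives a barrier, counted from the separated molecules, that is 5.7 kcal/mol higher, in electronic energy in the gas phase.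

What does PBE0-D3(BJ)/def2-SVP say about the same saddle point? The climb comes out as a 13.9 kcal/mol barrier in electronic energy above the separated molecules at PBE0-D3(BJ)/def2-SVP//B3LYP-D3(BJ)/def2-SVP in the gas phase. The two ends of the step stand apart by a reaction energy of -39.6 kcal/mol in electronic energy between the separate, relaxed molecules of the two sides at PBE0-D3(BJ)/def2-SVP//B3LYP-D3(BJ)/def2-SVP in the gas phase. With B3LYP-D3(BJ)/def2-SVP as the reference, PBE0-D3(BJ)/def2-SVP//B3LYP-D3(BJ)/def2-SVP moves the barrier, counted from the separated molecules, by no more than 0.2 kcal/mol, in electronic energy in the gas phase: the two values count as about the same.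

The next question goes to M06-2X/6-31G(d). The computed climb is a 17.9 kcal/mol barrier in electronic energy above the separated molecules at M06-2X/6-31G(d)//B3LYP-D3(BJ)/def2-SVP in the gas phase. The step as a whole comes to a reaction energy of -39.3 kcal/mol in electronic energy between the separate, relaxed molecules of the two sides at M06-2X/6-31G(d)//B3LYP-D3(BJ)/def2-SVP in the gas phase. With B3LYP-D3(BJ)/def2-SVP as the reference, M06-2X/6-31G(d)//B3LYP-D3(BJ)/def2-SVP gives a barrier, counted from the separated molecules, that is 4.2 kcal/mol higher, in electronic energy in the gas phase.

What happens when the basis set changes to that of M06-2X/6-311+G(d,p)? On those same geometries the calculation yields a 19.5 kcal/mol barrier in electronic energy above the separated molecules at M06-2X/6-311+G(d,p)//B3LYP-D3(BJ)/def2-SVP in the gas phase. For the whole step it yields a reaction energy of -36.3 kcal/mol in electronic energy between the separate, relaxed molecules of the two sides at M06-2X/6-311+G(d,p)//B3LYP-D3(BJ)/def2-SVP in the gas phase. With B3LYP-D3(BJ)/def2-SVP as the reference, M06-2X/6-311+G(d,p)//B3LYP-D3(BJ)/def2-SVP gives a barrier, counted from the separated molecules, that is 5.8 kcal/mol higher, in electronic energy in the gas phase.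

One level remains to be asked, ωB97X-D/def2-TZVP. On the same geometries the climb amounts to a 22.2 kcal/mol barrier in electronic energy above the separated molecules at ωB97X-D/def2-TZVP//B3LYP-D3(BJ)/def2-SVP in the gas phase. The step as a whole stands at a reaction energy of -32.8 kcal/mol in electronic energy between the separate, relaxed molecules of the two sides at ωB97X-D/def2-TZVP//B3LYP-D3(BJ)/def2-SVP in the gas phase. With B3LYP-D3(BJ)/def2-SVP as the reference, ωB97X-D/def2-TZVP//B3LYP-D3(BJ)/def2-SVP gives a barrier, counted from the separated molecules, that is 8.5 kcal/mol higher, in electronic energy in the gas phase.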